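How does this bicycle come apart, bond by bond, and how high is the barrier?

In `CC(=O)OC[C:6]1=[C:8](C#N)[C@@H:4]2O[C@H:9]1[CH:3]=[CH:5]2>>CC(=O)OC[C:6]#[C:8]C#N.o1[cH:4][cH:5][cH:3][cH:9]1`, C8 carries the cyano group and C6 carries the acetoxymethyl group, and a double bond joins these two carbons. C4 and C9 each carry one hydrogen, and the oxygen bridges them. C4 is bonded to C8 and C5, while C9 is bonded to C6 and C3, and C3 and C5 share the second double bond of the reactant. C4-C8 and C9-C6 break. C6-C8 becomes a triple bond in the alkyne. In the furan, C4-C5 and C3-C9 rise to double bonds, and C5-C3 drops to a single bond.

The step drawn here, read from left to right, is a retro-Diels-Alder loss of an alkyne from a 7-oxanorbornadiene to a furan.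

The forecaster reasoned that the bridging oxygen and the C5-C3 double bond would preorganize the diene, and that conjugation with the cyano group would stabilise the departing alkyne. It concluded that the barrier should be moderate. The forecaster reasoned that C8 would take up negative charge or spin through its cyano group as C4-C8 stretches, and that the bridging oxygen would donate into C4. It thought that the acetoxymethyl group on C6 would be a spectator offering C9-C6 no such help. The forecaster concluded that C4-C8 would lengthen earlier and further than C9-C6. Both bonds were expected to go in a single concerted stage with no intermediate. The forecaster assumed that the step would release energy on the way to furan and a conjugated alkyne. It pictured a transition state in the centre of the path, with two partly broken bonds and a partly formed furan ring.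

For the path, unless something else is named, an energy here is an electronic energy at B3LYP-D3(BJ)/def2-SVP in the gas phase, and a barrier is counted from the minimum at the reactant end of the path. Charges are IAO charges and bond orders are Wiberg bond orders in the IAO basis.

The atoms to watch are C4, C8, C9 and C6. 1% into the stretch of the path in which the bonds change, the electronic energy at B3LYP-D3(BJ)/def2-SVP in the gas phase stands at 9.3 kcal/mol above the minimum at the reactant end of the path; C4-C8 is 1.70 Å long (bond order 0.85), C9-C6 is 1.57 Å long (0.92).

Where does the transition state lie? The transition state comes at 50% of the stretch of the path in which the bonds change.

The height of this pass comes out as a barrier of 41.1 kcal/mol in electronic energy above the minimum at the reactant end of the path at ωB97M-V/def2-TZVP//B3LYP-D3(BJ)/def2-SVP in the gas phase. The path's own profile has a barrier of 32.8 kcal/mol in electronic energy above the minimum at the reactant end of the path at B3LYP-D3(BJ)/def2-SVP in the gas phase. The blind forecast of 30.0 kcal/mol for the barrier in electronic energy above the minimum at the reactant end of the path at B3LYP-D3(BJ)/def2-SVP in the gas phase was 2.8 kcal/mol too low.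

Now the position of this saddle point. The blind forecast that the transition state would be central does not hold: the two breaking bonds have made 61% of their change in bond order at the transition state, on average: by that measure (under 40% early, over 60% late) it is late; where it lies on the way, in per cent of the stretch, is another measure.

Do C4-C8 and C9-C6 change together or one after the other? The blind forecast that C4-C8 would change before C9-C6 along the path has the numbers leaning in its favour: they put C4-C8 ahead, though not by enough on every measure for a firm call. C4-C8 is half changed at 33% of the stretch of the path in which the bonds change, and C9-C6 is half changed at 51% of that stretch.

How many stages does the path have? The blind forecast that the path would run in one stage holds: along the path the bonds change in one stage.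

Look again at C4-C8 and C9-C6. 99% into the stretch of the path in which the bonds change, the electronic energy at B3LYP-D3(BJ)/def2-SVP in the gas phase stands at 20.6 kcal/mol above the minimum at the reactant end of the path; C4-C8 is 2.85 Å long (bond order 0.04), C9-C6 is 2.60 Å long (0.07).

At 99% of that stretch the path is not yet at its end: the energy there lies 9.6 kcal/mol above the minimum at the product end of the path. For the whole step, the calculation finds a reaction energy in electronic energy between the minima at the two ends of the path at B3LYP-D3(BJ)/def2-SVP in the gas phase that comes to 11.0 kcal/mol. The forecaster's assumption that the step would release energy does not hold at this level.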